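A: On seeing `[CH2:9]=[CH:5][C@H:2]([O:7][C:4]#[N:6])OC(F)(F)F` beside `O=C=NC/C=C\OC(F)(F)F`, the forecaster thought of a shift around a ring of atoms, with no intermediate expected along the way.

B: Lay out the atoms before we go on.

A: C2 carries the trifluoromethoxy group, the vinyl group made of C5 and C9, and the cyanate oxygen O7. O7 is joined to C4, and C4 is triply bonded to N6. In the product N6 is joined to C9, and O7 has left C2.

B: So N6-C9 forms and O7-C2 breaks. What of the other bonds?

A: As drawn, C2-C5 rises to a double bond and C5-C9 drops to a single bond. In the cyanate part, C4-O7 rises to a double bond, and the triple bond between N6 and C4 is drawn double in the product.

B: What did the forecaster make of the trifluoromethoxy group?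

A: The forecaster reasoned that the lone pairs of its oxygen could still feed a positive charge growing on C2 as the bond to O7 stretched. It thought that the same oxygen would end up conjugated with the new double bond of the product.

B: And the cyanate end?

A: The forecaster judged the isocyanate to be the more stable arrangement, so that the step should release energy. Both effects were expected to push the transition state toward the reactant side. The forecaster argued that breaking would run ahead of forming, so that O7-C2 should be stretched only moderately. The contact from N6 to C9 was expected to be still long at that point. The barrier should then come out below that of a plain thermal rearrangement.

B: Then to the optimised saddle point. What is its shape?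

A: The reacting atoms form a ring of six atoms. For the breaking bond the calculation starts from O7-C2 at 1.46 Å at the reactant end of the path and arrives at O7-C2 at 2.05 Å at the transition state.

B: And the verdict on that distance?

A: The forecast of 2.15 Å for O7-C2 is 0.10 Å longer than the calculated value and counts as a hit.

B: Now the forming bond.

A: The saddle point has N6-C9 at 2.49 Å, and the finished bond shows N6-C9 at 1.44 Å at the product end of the path. On this second length, the blind forecast of 2.30 Å for N6-C9 at the transition state is 0.19 Å shorter than the calculated value.

B: Distances are one measure. How far have the bonds come in bond order?

A: A convention to begin with: charges are IAO charges and bond orders are Wiberg bond orders in the IAO basis, at B3LYP-D3(BJ)/def2-SVP. By that measure O7-C2 stands at 64% of its change in bond order at the transition state, while N6-C9 stands at 17% of its change in bond order.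

B: Is there an average?

A: Yes: on average the two forming and breaking bonds stand at 40% of their change in bond order. As to where the saddle point lies on the path, the blind forecast that the transition state would be early does not hold: the saddle point is central.

B: Do the charges move?

A: The leaving oxygen carries -0.30 e on O7 at the reactant end of the path and -0.41 e on O7 at the transition state. The nitrogen carries -0.29 e on N6 at the reactant end of the path and -0.40 e on N6 at the transition state.

B: Then the energies. How are they counted?

A: Here barriers are counted from the minimum at the reactant end of the path; unless something else is named they are given in electronic energy, in the gas phase, at ωB97M-V/def2-TZVP//B3LYP-D3(BJ)/def2-SVP. Across the whole step the computed structures give a reaction energy of -24.7 kcal/mol in electronic energy between the minima at the two ends of the path at ωB97M-V/def2-TZVP//B3LYP-D3(BJ)/def2-SVP in the gas phase.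

B: How high is the climb?

A: The geometry's own functional yields a barrier of 14.5 kcal/mol in electronic energy above the minimum at the reactant end of the path at B3LYP-D3(BJ)/def2-SVP in the gas phase. The reference calculation finds a barrier of 19.5 kcal/mol in electronic energy above the minimum at the reactant end of the path at ωB97M-V/def2-TZVP//B3LYP-D3(BJ)/def2-SVP in the gas phase.

B: And against that figure?

A: The blind forecast of 19.0 kcal/mol for the barrier in electronic energy above the minimum at the reactant end of the path at ωB97M-V/def2-TZVP//B3LYP-D3(BJ)/def2-SVP in the gas phase lies 0.5 kcal/mol under the calculated value and counts as a hit.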